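`CC(C)(C)O/[C:3]([CH:9]=[CH2:5])=[CH:6]/[CH:7]=[CH:10]\[CH3:8]>>CC(C)(C)O[C:3](=[CH:9]/[CH3:5])/[CH:6]=[CH:7]\[CH:10]=[CH2:8]`

`CCOC(=O)/[C:3]([CH:9]=[CH2:5])=[CH:6]/[CH:7]=[CH:10]\[CH3:8]>>CCOC(=O)[C:3](=[CH:9]/[CH3:5])/[CH:6]=[CH:7]\[CH:10]=[CH2:8]`

The two reactions drawn here belong to one class: read from left to right, each is a [1,7]-sigmatropic hydrogen shift.

The single change between the two structures is the group on C3: the tert-butoxy member carries a tert-butoxy group there, attached through its ether oxygen, and the ethoxycarbonyl member carries an ethoxycarbonyl group, attached through its carbonyl carbon. Apart from that group, each reactant is the same open-chain conjugated triene, a seven-carbon chain running C5, C9, C3, C6, C7, C10, C8, with double bonds C5-C9, C3-C6 and C7-C10. C5 is a methylene end and C8 a methyl end bearing H8. In both reactions H8-C8 breaks and H8-C5 forms, which carries H8 from one end of the chain to the other. Along the chain, C8-C10, C7-C6 and C3-C9 rise to double bonds, while C10-C7, C6-C3 and C9-C5 drop to single bonds. The changed group stands on a carbon that takes part in this shift of double bonds and forms no bond to H8. C3 is joined to C9, and C9 to C5, which places the group two bonds from C5 and four bonds from C8. Each product is a triene with a methyl end at C5 and a methylene end at C8, with the group of its member on C3.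

No structure is optimised anew in the solvent model: the geometries are the gas-phase ones; electronic energy and the level B3LYP-D3(BJ)/def2-SVP apply to every barrier here; for either member a barrier is the height above the reactant at its lowest located minimum; at 1.0 kcal/mol or less a gap counts as too close to call. The tert-butoxy member's barrier stands at 22.9 kcal/mol and the ethoxycarbonyl member's at 20.7 kcal/mol in the gas phase: the ethoxycarbonyl member has the lower barrier, by 2.2 kcal/mol. The tert-butoxy member comes to a barrier of 23.2 kcal/mol in a conductor-like polarizable continuum model of toluene, the ethoxycarbonyl member to one of 20.9 kcal/mol: the two lie 2.3 kcal/mol apart, and the ethoxycarbonyl member has the lower barrier. The barriers move by +0.3 kcal/mol for the tert-butoxy member and by +0.2 kcal/mol for the ethoxycarbonyl member between the gas phase and the conductor-like model of toluene; the gap between the two, counted as the ethoxycarbonyl member's barrier less the tert-butoxy member's, changes from -2.2 kcal/mol to -2.3 kcal/mol, by 0.1 kcal/mol. Over 164 counted pairs, made of 66 reactions of this class, a single barrier moves by a median of 0.3 kcal/mol, the gap of a pair by a median of 0.1 kcal/mol, signs left aside; eight of ten gaps stay within 0.3 kcal/mol; the order that is called in the gas phase, in 102 pairs, stands in the conductor-like model of toluene in 98, is turned round in none and is too close to call in 4; this pair is one of those counted. Should a further pair of this class come up, carry the gap over from the gas phase to the conductor-like model of toluene unchanged and allow 0.3 kcal/mol, which covers eight cases of ten; against a gap's 0.1 kcal/mol, a barrier's own median move is 0.3 kcal/mol: twice as much or more; these numbers leave aside how near the continuum model comes to the truth. For this pair the gap's move is 0.1 kcal/mol: within the 0.3 kcal/mol that covers eight cases of ten; the pair's order holds: the ethoxycarbonyl member has the lower barrier in the gas phase and in the conductor-like model of toluene.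

How often such an estimate holds was counted on some computed cases of the class; for further cases it may hold less often.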